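I start with what is drawn. The diene is `C=C/C=C\C`, with labels `C/[CH:5]=[CH:7]\[CH:6]=[CH2:2]`. C5 carries a methyl group and C2 is a plain methylene end. The other molecule is `C=CC(=O)OC`, with labels `COC(=O)[CH:4]=[CH2:1]`. C4 carries the methyl ester group and C1 is again a methylene end.

Which bonds must change? C2-C1 forms. C5-C4 forms. C6-C7 rises to a double bond. C2-C6, C7-C5 and C1-C4 each drop to a single bond. The reacting atoms form a ring of six atoms at the transition state, endo, with the diene s-cis. The product is `COC(=O)[C@H]1CCC=C[C@@H]1C`, with methyl and ester on neighbouring ring carbons.

What would one expect from this alone? The forecaster reasoned that the ester should make the pair react more easily than an unsubstituted pair would. It reasoned that the methyl on the cis end should make the s-cis form costly, and that this penalty should push the barrier up again. For the reaction energy, the forecaster thought that trading two pi bonds for two sigma bonds should pay well. It expected the neighbouring methyl and ester in the product to take something off that gain.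

Now I need an energy, and a convention: barriers are counted from the separated molecules; unless something else is named they are given in electronic energy, in the gas phase, at ωB97M-V/def2-TZVP//B3LYP-D3(BJ)/def2-SVP. For the climb to the saddle point the calculation gives a barrier of 22.4 kcal/mol in electronic energy above the separated molecules at ωB97M-V/def2-TZVP//B3LYP-D3(BJ)/def2-SVP in the gas phase. On that height, the blind forecast of 22.0 kcal/mol for the barrier in electronic energy above the separated molecules at ωB97M-V/def2-TZVP//B3LYP-D3(BJ)/def2-SVP in the gas phase was 0.4 kcal/mol too low, which counts as a hit. The product side comes out with a -46.8 kcal/mol reaction energy in electronic energy between the separate, relaxed molecules of the two sides at ωB97M-V/def2-TZVP//B3LYP-D3(BJ)/def2-SVP in the gas phase. The blind forecast of -35.0 kcal/mol for the reaction energy in electronic energy between the separate, relaxed molecules of the two sides at ωB97M-V/def2-TZVP//B3LYP-D3(BJ)/def2-SVP in the gas phase was 11.8 kcal/mol too high.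

That was one number for the barrier. I change the kind of energy next. Zero-point energy is the vibrational energy that a molecule keeps even in its lowest state. With it included I get a barrier of 24.4 kcal/mol in electronic energy with zero-point energy above the separated molecules at ωB97M-V/def2-TZVP//B3LYP-D3(BJ)/def2-SVP in the gas phase. The next kind is a barrier of 23.5 kcal/mol in enthalpy above the separated molecules at ωB97M-V/def2-TZVP//B3LYP-D3(BJ)/def2-SVP in the gas phase. Then comes a barrier of 37.7 kcal/mol in free energy (harmonic, 1 atm) above the separated molecules at ωB97M-V/def2-TZVP//B3LYP-D3(BJ)/def2-SVP in the gas phase. I treat the low modes differently and find a barrier of 38.2 kcal/mol in free energy (low modes after Grimme, 1 atm) above the separated molecules at ωB97M-V/def2-TZVP//B3LYP-D3(BJ)/def2-SVP in the gas phase. I change the standard state as well and arrive at a barrier of 36.3 kcal/mol in free energy (low modes after Grimme, 1 M) above the separated molecules at ωB97M-V/def2-TZVP//B3LYP-D3(BJ)/def2-SVP in the gas phase.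

Now the other choice: from where do I count? With the other starting point the same saddle point stands as a barrier of 24.4 kcal/mol in electronic energy above the complex of the two partners at ωB97M-V/def2-TZVP//B3LYP-D3(BJ)/def2-SVP in the gas phase.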